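Two bonds have to break in `CC(C)C[C:7]1=[C:6](C#N)[C@@H:8]2O[C@H:2]1[CH:9]=[CH:1]2>>CC(C)C[c:7]1[c:6](C#N)[cH:8]o[cH:2]1.[CH:1]#[CH:9]`: C8-C1 and C2-C9. As drawn, from left to right, this step is a retro-Diels-Alder loss of an alkyne from a 7-oxanorbornadiene to a furan. No bond forms between atoms that stand apart in the reactant, and every bond on the product side joins atoms already bonded on the left. The reactant is a single bicyclic molecule whose bridgehead carbons, C8 and C2, are spanned by three bridges: a lone oxygen atom, the C6-C7 double bond and the C9-C1 double bond. C6 carries the cyano group and C7 carries an isobutyl group, while C8, C2, C9 and C1 each carry one hydrogen. Breaking C8-C1 and C2-C9 releases the two-carbon unit C9-C1 as ethyne, the smaller of the two products, and in that molecule C9-C1 rises to a triple bond. The five-membered ring made up of C8, C6, C7, C2 and the oxygen becomes the other product, a furan in which C8 and C2 are the ring carbons bonded to oxygen. In the drawn furan, C8-C6 rises to a double bond, C7-C2 rises to a double bond, and C6-C7 drops to a single bond. The class is one in which one molecule becomes two; a single level serves throughout, B3LYP-D3(BJ)/def2-SVP in the gas phase, for geometries and harmonic frequencies too; the two reaction energies told here are taken between the separate, relaxed molecules of the two sides, as the product side's energy less the reactant side's. This step's reaction energy is 17.8 kcal/mol in electronic energy and 13.5 kcal/mol with zero-point energy: a correction of -4.3 kcal/mol. Splitting one molecule into two turns some vibrations into free motion; each vibration holds zero-point energy even at absolute zero, and the product side carries less of that energy. Whatever the class, over 8,144 computed steps in which one molecule becomes two, the largest with 24 non-hydrogen atoms, the median correction is -3.8 kcal/mol, four in five from -5.0 kcal/mol to -2.4 kcal/mol; without a class to go by, the estimate is the electronic reaction energy less 3.8 kcal/mol, give or take 1.4 kcal/mol. Set apart as this class, 242 counted steps show a median correction of -3.8 kcal/mol, with -4.4 kcal/mol to -3.0 kcal/mol for four in five; this step's own correction lies inside that range. With the class known, take 3.8 kcal/mol off a further step's electronic reaction energy to get the one with zero-point energy, with a margin of 0.8 kcal/mol (how far that range reaches from its median); both margins are on the correction between the two kinds of energy, neither on the level's own error. On this step the coarser rule gives 14.0 kcal/mol against 13.5 kcal/mol computed: 0.5 kcal/mol apart, inside the coarser rule's margin of 1.4 kcal/mol. By the class's median, 17.8 kcal/mol less 3.8 kcal/mol, the estimate for this step is 14.0 kcal/mol: a gap of 0.5 kcal/mol to the computed 13.5 kcal/mol, inside the class's margin of 0.8 kcal/mol; here the two rules come equally near.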